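`O=[N+]([O-])c1ccc(-[c:7]2[o:9][c:4](=O)[s:3][n:1]2)s1`

The bonds to look at on this drawing are C7-O9 and S3-C4: `O=[N+]([O-])c1ccc(-[c:7]2[o:9][c:4](=O)[s:3][n:1]2)s1>>O=[C:4]=[O:9].O=[N+]([O-])c1ccc([C:7]#[N+:1][S-:3])s1`. The step drawn here, read from left to right, is a loss of carbon dioxide from a 1,3,4-oxathiazol-2-one to a nitrile sulfide.

The starting material, `O=[c:4]1[o:9][c:7](-c2ccc([N+](=O)[O-])s2)[n:1][s:3]1`, is built on a five-membered ring of one oxygen, one sulfur, one nitrogen and two carbons. Its ring runs C7, O9, C4, S3, N1 and closes back on C7. C4 carries a carbonyl oxygen outside the ring and has no other substituent. C7 carries a thiophene ring through one of the carbons next to the thiophene sulfur, and the other carbon next to that sulfur bears a nitro group. The ring built on C7 carries no formal charge.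

Both C7-O9 and S3-C4 break, and no new bond forms between atoms that were apart. C4-O9 rises to a double bond, which gives carbon dioxide, `O=[C:4]=[O:9]`, with C4 in the middle between O9 and the carbonyl oxygen. C7-N1 is a triple bond in the other product, `O=[N+]([O-])c1ccc([C:7]#[N+:1][S-:3])s1`. There C7 is bonded to the thiophene carbon and N1, N1 carries a formal positive charge, and S3, bonded to N1 alone, carries a formal negative charge.

Reaction energies are differences between the separate, relaxed molecules of the two sides; both levels are run on one set of geometries, from B3LYP-D3(BJ)/def2-SVP; all energies are electronic energies in the gas phase. This step's reaction energy reads 13.2 kcal/mol at B3LYP-D3(BJ)/def2-SVP and 23.1 kcal/mol at ωB97M-V/def2-TZVP; that is a shift of +9.9 kcal/mol. Over 261 counted steps of this class, the shift has a median of +7.5 kcal/mol, eight of ten from +6.1 kcal/mol to +9.0 kcal/mol; among those counted, this step lies over that span. With a further step of this class in hand, add 7.5 kcal/mol to the value at B3LYP-D3(BJ)/def2-SVP, and the result estimates its reaction energy at ωB97M-V/def2-TZVP, give or take 1.5 kcal/mol (how far the span above reaches from its median); that margin is on the change of level alone. This step by the rule: 13.2 kcal/mol plus 7.5 kcal/mol comes to 20.7 kcal/mol; the value computed at ωB97M-V/def2-TZVP is 23.1 kcal/mol, 2.4 kcal/mol away, outside the margin.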